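`C[C:10]1=[CH:2][CH:3](O)[C:7](=[O:6])[CH:4]=[CH:8]1`

One bond has to break and none has to form: C3-C7 breaks, and the ring opens. I start from `C[C:10]1=[CH:2][CH:3](O)[C:7](=[O:6])[CH:4]=[CH:8]1` and I want to end at `C[C:10](=[CH:8]/[CH:4]=[C:7]=[O:6])/[CH:2]=[CH:3]\O`.

Let me read the ring. It has six atoms: C10, C2, C3, C7, C4, C8. C3 bears the hydroxyl group. C7 is the carbonyl carbon, joined to O6. C10 bears the methyl group. The two drawn double bonds of the ring are C10-C2 and C4-C8.

Now I walk round the ring and shift every bond. C3-C2 rises to a double bond. C10-C2 drops to a single bond. C10-C8 rises to a double bond. C4-C8 drops to a single bond. C7-C4 rises to a double bond. That leaves C7 doubly bonded to both C4 and O6, a ketene end. C3 ends as an enol carbon, still holding its hydroxyl group. The chain is open, and all six ring atoms took part. The reacting atoms form a ring of six atoms at the transition state.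

What do I still need to know? How long is the breaking bond at each end of the stretch in which the bonds change? Where on that stretch does the transition state lie? Does the path have an intermediate? How high is the barrier?

I fix my terms: bond orders are Wiberg bond orders in the IAO basis and charges are IAO charges. And for all that comes: energies are given in electronic energy at B3LYP-D3(BJ)/def2-SVP in the gas phase, unless something else is named, and a barrier is counted from the minimum at the reactant end of the path.

I begin at the reactant end and look at the bond between the hydroxyl-bearing carbon and the carbonyl carbon. In the calculation, 5% into the stretch of the path in which the bonds change, the electronic energy at B3LYP-D3(BJ)/def2-SVP in the gas phase stands at 17.9 kcal/mol above the minimum at the reactant end of the path; C3-C7 is 1.62 Å long (bond order 0.87).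

Next I want the place where this bond is midway in its change. By the calculation, C3-C7 reaches half of its change at 45% of the stretch of the path in which the bonds change.

Now the top. Where is it? According to the calculation, the transition state comes at 51% of that stretch. As a verdict on its position, judged by how far the bond changes have come, the transition state is central.

Is there a stop anywhere on the way? The calculation finds that the path has a single stage.

Then the height. The calculation gives a 39.4 kcal/mol barrier in electronic energy above the minimum at the reactant end of the path at B3LYP-D3(BJ)/def2-SVP in the gas phase. Beside it the calculation gives a 45.3 kcal/mol barrier in electronic energy above the minimum at the reactant end of the path at ωB97M-V/def2-TZVP//B3LYP-D3(BJ)/def2-SVP in the gas phase.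

I go on to the product end. What is left between the enol carbon and the ketene carbon there? In the calculation, 97% into the stretch of the path in which the bonds change, the electronic energy at B3LYP-D3(BJ)/def2-SVP in the gas phase stands at 27.7 kcal/mol above the minimum at the reactant end of the path; C3-C7 is 2.49 Å long (bond order 0.07).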